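`CC[C:5]#[N+:1][O-:9].CS[CH:3]=[CH2:7]`

An ethyl group sits on C5 and a methylthio group on C3 in the reaction `CC[C:5]#[N+:1][O-:9].CS[CH:3]=[CH2:7]>>CC[C:5]1=[N:1][O:9][C@@H:3](SC)[CH2:7]1`. C5 is the carbon of a nitrile oxide: it is triply bonded to N1, and N1 is singly bonded to the terminal oxygen O9, with a formal positive charge on N1 and a formal negative charge on O9. The partner is a vinyl sulfide. Its C3 bears one hydrogen beside the sulfur, and its other alkene carbon, C7, is a methylene end with two hydrogens and no substituent. Each molecule therefore offers two ends: C5 and O9 in the one, C3 and C7 in the other. The drawn product pairs them in one way, joining C5 to C7 and O9 to C3. The oxygen thus comes to stand on the carbon that holds the sulfur, while the carbon with the ethyl group is attached to the methylene carbon. The product is an isoxazoline, a five-membered ring running C5, N1, O9, C3, C7, and it carries no formal charges. Inside that ring C5 and N1 are joined by a double bond, and N1 and O9 by a single one. C3 is a stereocentre in the product, holding hydrogen, sulfur, O9 and C7. The methylthio and ethyl groups stay attached as they are, and no bond within either group appears among those that change. At the saddle point the reacting atoms form a ring of five atoms. How high is the barrier to reach it?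

Each number in a solvent rests on single points at the gas-phase geometries, in electronic energy at B3LYP-D3(BJ)/def2-SVP, and is set against the gas phase; the barrier is counted from the complex of the two partners; up to 0.5 kcal/mol counts as about the same. For this cycloaddition the calculation gives a barrier of 15.4 kcal/mol in the gas phase. For acetonitrile, the conductor-like model lowers the barrier by 0.5 kcal/mol; SMD lowers it by 0.8 kcal/mol: the first counts as about the same as in the gas phase. For toluene, the conductor-like model lowers the barrier by 0.3 kcal/mol; SMD lowers it by 0.3 kcal/mol: both count as about the same as in the gas phase. In the conductor-like model the barrier comes out about the same in acetonitrile and in toluene: 0.2 kcal/mol apart. Charges are IAO charges. The labelled atoms are, as drawn, C5, N1 and O9 of the nitrile oxide and C3 and C7 of the vinyl sulfide: C5-C7 and O9-C3 form as new bonds, C7-C3 drops to a single bond and C5-N1 drops to a double bond. The labelled atoms bear 0.12 e less charge, whatever its sign, at the transition state than at the reactant end of the path. Of every 100 steps computed alike whose labelled atoms bear over 0.10 e less charge, signs aside, at the transition state, acetonitrile in the conductor-like model lowers the barrier in 31, leaves it about the same in 36 and raises it in 33: this step is one of the 36 with about the same barrier; in SMD acetonitrile lowers this step's barrier.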